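Faced with `C[N+:3](=[CH2:9])[N-:7]C(=O)C(F)(F)F.C[C:5]#[C:6]c1ncco1>>C[N:3]1[CH2:9][C:5](C)=[C:6](c2ncco2)[N:7]1C(=O)C(F)(F)F`, the forecaster thought of a three-atom unit meeting a triple bond. The step drawn here, read from left to right, is a 1,3-dipolar cycloaddition of an azomethine imine to an alkyne. Partner A is `[CH2:9]=[N+:3](C)[N-:7]C(=O)C(F)(F)F`, which bears N3, N7 and C9, and partner B is `C[C:5]#[C:6]c1ncco1`, which bears C5 and C6. In partner A, N3 carries a methyl group and a double bond to C9, while N7 carries a formal negative charge and a trifluoroacetyl group. In partner B, C5 carries a methyl group and C6 an oxazole ring. Two bonds form, C9-C5 and N7-C6. C9-N3 drops to a single bond. The triple bond between C5 and C6 becomes the double bond of the product. The product holds a five-membered ring with two neighbouring nitrogen atoms.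

The forecaster mistook C9 for the electron-rich end of the three-atom unit, which in an azomethine imine is the terminal nitrogen, N7, and reasoned from this that attack by C9 on the alkyne would be the main interaction. It reasoned that C5 should take that attack, because charge pushed onto C6 would spread into the oxazole ring. The forecaster judged that the trifluoroacetyl group made N7 a weak nucleophile and a poor donor. N7-C6 should therefore trail C9-C5 at the transition state and should be the longer of the two distances. The forecaster reasoned that the trifluoroacetyl group would stabilise partner A. It reasoned that both substituted alkyne carbons would resist the approach and that the oxazole ring would activate the triple bond only mildly. Those effects should set the height of the barrier above the complex of the two partners. The forecaster pictured one new bond partly formed and the other only beginning, with the alkyne still close to linear. The forecaster concluded that the transition state would be central.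

The saddle point has a single imaginary frequency of 425i cm-1. What follows is enthalpy at ωB97M-V/def2-TZVP on geometries from B3LYP-D3(BJ)/def2-SVP in the gas phase, with each barrier counted from the complex of the two partners, wherever nothing else is named. Level after level on the same structures (the saddle point and the minima on both sides, from B3LYP-D3(BJ)/def2-SVP), the barrier in enthalpy above the complex of the two partners in the gas phase reads 18.3 kcal/mol at B3LYP-D3(BJ)/def2-SVP, 21.9 kcal/mol at M06-2X/def2-TZVP, 16.8 kcal/mol at PBE0-D3(BJ)/def2-SVP, 21.3 kcal/mol at ωB97X-D/6-311+G(d,p) and 22.0 kcal/mol at ωB97M-V/def2-TZVP. The blind forecast of 21.0 kcal/mol for the barrier in enthalpy above the complex of the two partners at ωB97M-V/def2-TZVP//B3LYP-D3(BJ)/def2-SVP in the gas phase lies 1.0 kcal/mol under the calculated value and counts as a hit. The whole path carries a reaction energy of -41.8 kcal/mol at ωB97M-V/def2-TZVP//B3LYP-D3(BJ)/def2-SVP in the gas phase, in enthalpy, between the minima at the two ends of the path.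

Turning to the geometry, the optimised structure has a C9-C5 distance of 2.01 Å at the transition state. The forecast of 2.15 Å for C9-C5 is 0.14 Å longer than the calculated value and counts as a hit. The other new contact comes out with an N7-C6 distance of 2.75 Å. The forecast of 2.45 Å for N7-C6 is 0.30 Å shorter than the calculated value. The finished ring has a C9-C5 distance of 1.52 Å at the product end of the path and an N7-C6 distance of 1.42 Å.

The bond orders are of Wiberg's kind, in the IAO basis and the charges are IAO charges, at B3LYP-D3(BJ)/def2-SVP. The two new bonds carry a C9-C5 bond order of 0.43 at the transition state and an N7-C6 bond order of 0.11. The bonds present from the start stand at a C9-N3 bond order of 1.35 and a C5-C6 bond order of 2.35. Of the stretching of the two forming bonds in the imaginary mode, C9-C5 makes up 96%. In terms of progress, C9-C5 stands at 42% of its change in bond order at the transition state, and N7-C6 stands at 11% of its change in bond order. On average the two forming bonds stand at 27% of their change in bond order. The blind forecast that the transition state would be central does not hold: the transition state is early.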